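`O=[S:4]1(=O)[CH2:1][CH:5]=[CH:2][CH:10]=[C:6](C(F)(F)F)[CH2:8]1`

C1-S4 and C8-S4 are the bonds to watch in this reaction: `O=[S:4]1(=O)[CH2:1][CH:5]=[CH:2][CH:10]=[C:6](C(F)(F)F)[CH2:8]1>>O=[S:4]=O.FC(F)(F)[C:6](/[CH:10]=[CH:2]\[CH:5]=[CH2:1])=[CH2:8]`. The step drawn here, read from left to right, is a cheletropic loss of sulfur dioxide from a 2,7-dihydrothiepine 1,1-dioxide to a hexa-1,3,5-triene whose middle double bond is cis along the chain. On the left stands one molecule, a seven-membered ring that runs from S4 through C1, C5, C2, C10, C6 and C8 back to S4, with double bonds at C5-C2 and C10-C6. S4 carries two oxygens, each by a double bond, besides its two ring carbons. C1 and C8 are both methylene carbons, each with two hydrogens and a bond to S4. C6 carries the trifluoromethyl group and no hydrogen, and C8 is its neighbour; C5, the neighbour of C1, carries one hydrogen. On the right stand two separate molecules. One is sulfur dioxide, S4 with its two oxygens and no bond to carbon. The other is an open chain of six carbons, with methylene ends at C1 and C8 and the trifluoromethyl group on C6. C1-S4 breaks and C8-S4 breaks, and no pair of atoms that was apart on the left is bonded on the right. C1-C5 rises to a double bond, C2-C10 rises to a double bond, and C6-C8 rises to a double bond. C5-C2 drops to a single bond, and C10-C6 drops to a single bond. The comparison is of electronic energies in the gas phase; by reaction energy is meant the difference between the separate, relaxed molecules of the two sides; one set of geometries, optimised at B3LYP-D3(BJ)/def2-SVP, serves both levels. This step's reaction energy reads 14.1 kcal/mol at B3LYP-D3(BJ)/def2-SVP and 22.8 kcal/mol at ωB97M-V/def2-TZVP; that is a shift of +8.7 kcal/mol. Within the class, over 137 counted steps, the shift has a median of +7.2 kcal/mol, eight of ten from +5.3 kcal/mol to +8.6 kcal/mol; this step, one of those counted, lies over that span. For a further step in this class, the class's rule gives that step's reaction energy at ωB97M-V/def2-TZVP as the one at B3LYP-D3(BJ)/def2-SVP plus 7.2 kcal/mol, give or take 1.9 kcal/mol, as far as that span reaches from the median; it is the shift's spread that the margin measures: how near either level comes to the true value is another matter. For this step the rule yields 14.1 kcal/mol plus 7.2 kcal/mol, that is 21.3 kcal/mol; the calculation at ωB97M-V/def2-TZVP has 22.8 kcal/mol; the difference, 1.5 kcal/mol, is inside the margin; since the margin is the span's longer side, a step beyond the end nearer the median can still lie inside it.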